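Start with what is drawn. The aldehyde `CCC[CH:1]=[O:8]` carries a propyl chain and one hydrogen on its carbonyl carbon C1, with O8 doubly bonded to it. The reducing partner `[BH3-:5][NH3+:9]` has a boron with a formal negative charge joined to a nitrogen with a formal positive charge, and nothing but hydrogens on either atom. In the step H5 leaves B5 and H9 leaves N9. The bonds H5-C1 and H9-O8 form, while B5-H5 and H9-N9 break. The products are the alcohol `CCCCO` and `BN`.

From the structures alone, the forecaster reasoned that a hydride from boron and a proton from nitrogen would move over in one motion. It reasoned that the polarity of the two hydrogens should suit the polarity of the carbonyl group. The forecaster thought that the propyl chain would feed some electron density into the carbonyl and would get somewhat in the way. The forecaster judged that both effects should push the barrier up somewhat against the simplest aldehyde. It thought that loosening the two bonds to hydrogen on the donor would be costly, but that growing double-bond character between boron and nitrogen would pay part of it back. For the reaction energy, the forecaster argued that turning an aldehyde into an alcohol should release energy. It assumed that the dehydrogenation of the donor would cost or give next to nothing.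

Before any value is quoted the convention has to be fixed: barriers are counted from the separated molecules; unless something else is named they are given in electronic energy, in the gas phase, at ωB97M-V/def2-TZVP//B3LYP-D3(BJ)/def2-SVP. For the climb to the saddle point the calculation gives a barrier in electronic energy above the separated molecules at ωB97M-V/def2-TZVP//B3LYP-D3(BJ)/def2-SVP in the gas phase that comes to 5.0 kcal/mol. On this height, the blind forecast of 22.0 kcal/mol for the barrier in electronic energy above the separated molecules at ωB97M-V/def2-TZVP//B3LYP-D3(BJ)/def2-SVP in the gas phase came out 17.0 kcal/mol too high. Across the whole step the energy change is a reaction energy of -22.5 kcal/mol in electronic energy between the separate, relaxed molecules of the two sides at ωB97M-V/def2-TZVP//B3LYP-D3(BJ)/def2-SVP in the gas phase. The blind forecast of -21.0 kcal/mol for the reaction energy in electronic energy between the separate, relaxed molecules of the two sides at ωB97M-V/def2-TZVP//B3LYP-D3(BJ)/def2-SVP in the gas phase came out 1.5 kcal/mol too high, which counts as a hit.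

The same saddle point can be quoted from another starting point. The two partners form a complex on the way in, and counting from there the computed result is a barrier in electronic energy above the complex of the two partners at ωB97M-V/def2-TZVP//B3LYP-D3(BJ)/def2-SVP in the gas phase that comes to 14.9 kcal/mol. At the level of the geometries, counted from the complex of the two partners the barrier in electronic energy at B3LYP-D3(BJ)/def2-SVP in the gas phase is 12.2 kcal/mol higher than counted from the separated molecules. Keep basis-set superposition in mind: with a double-zeta basis, partners that sit close use each other's basis functions, so the complex and the saddle point both come out a few kcal/mol too low relative to the separated molecules.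

Next comes the choice of method: with the saddle point and the minima on both sides kept as optimised at B3LYP-D3(BJ)/def2-SVP, the barrier in electronic energy above the separated molecules in the gas phase comes to -0.3 kcal/mol at B3LYP-D3(BJ)/def2-SVP, 2.4 kcal/mol at B3LYP-D3(BJ)/def2-TZVP, 3.2 kcal/mol at M06-2X/6-31G(d), -1.2 kcal/mol at PBE0-D3(BJ)/def2-TZVP and 5.0 kcal/mol at ωB97M-V/def2-TZVP. Against the geometry's own level, set against B3LYP-D3(BJ)/def2-SVP, B3LYP-D3(BJ)/def2-TZVP//B3LYP-D3(BJ)/def2-SVP raises the barrier, counted from the separated molecules, by 2.6 kcal/mol, both in electronic energy in the gas phase. Likewise, set against B3LYP-D3(BJ)/def2-SVP, M06-2X/6-31G(d)//B3LYP-D3(BJ)/def2-SVP raises the barrier, counted from the separated molecules, by 3.5 kcal/mol, both in electronic energy in the gas phase. For the third method, set against B3LYP-D3(BJ)/def2-SVP, PBE0-D3(BJ)/def2-TZVP//B3LYP-D3(BJ)/def2-SVP moves the barrier, counted from the separated molecules, by 0.9 kcal/mol, which counts as about the same, both in electronic energy in the gas phase.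

That leaves the medium. For toluene, going from the gas phase to a conductor-like polarizable continuum model of toluene at B3LYP-D3(BJ)/def2-SVP, in electronic energy, raises the barrier, counted from the separated molecules, by 5.3 kcal/mol, and going from the gas phase to the SMD (solvation model based on density) continuum model of toluene at B3LYP-D3(BJ)/def2-SVP, in electronic energy, raises the barrier, counted from the separated molecules, by 5.4 kcal/mol. For acetonitrile, going from the gas phase to a conductor-like polarizable continuum model of acetonitrile at B3LYP-D3(BJ)/def2-SVP, in electronic energy, raises the barrier, counted from the separated molecules, by 9.7 kcal/mol, and going from the gas phase to the SMD (solvation model based on density) continuum model of acetonitrile at B3LYP-D3(BJ)/def2-SVP, in electronic energy, raises the barrier, counted from the separated molecules, by 10.9 kcal/mol.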